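In the reaction `CN(C)C(=O)[C:5]1=[C:9](C(F)(F)F)[CH2:8][O:4][C:6](=O)[CH2:3]1>>CN(C)C(=O)[C:5]([C:9](C(F)(F)F)=[CH2:8])=[CH2:3].O=[C:6]=[O:4]`, the reactant carries a dimethylamide group on C5 and a trifluoromethyl group on C9, the two carbons of its ring double bond. The reactant is a cyclic ester, and its ring has six atoms: five carbons and one oxygen. C9 is bonded to the methylene carbon C8, and C8 bears the ring oxygen O4. O4 is the single-bonded oxygen of the ester group, whose carbonyl carbon is C6. C6 is bonded to the second methylene carbon, C3, and C3 is bonded to C5. The methylene carbons C3 and C8 each bear two hydrogens and no other group, and they stand next to the substituted carbons C5 and C9. In one step, two ring bonds break: C3-C6 breaks and C8-O4 breaks. C6 leaves with O4 and its carbonyl oxygen as carbon dioxide, where O4-C6 rises to a double bond. The four ring carbons left behind make up an open-chain diene: C3-C5 rises to a double bond, C9-C8 rises to a double bond, and C5-C9 drops to a single bond. This reaction's class has a card (the numbers of one class's reactions, counted together), which rests on 36 reactions of our own computing; each is, as drawn, a retro-hetero-Diels-Alder loss of carbon dioxide from a 3,6-dihydro-2-pyranone to a diene; all of them start from a 3,6-dihydro-2-pyranone with groups at positions 4 and 5. At ωB97M-V/def2-TZVP//B3LYP-D3(BJ)/def2-SVP in the gas phase, all energies are electronic; a barrier counts from the minimum at the reactant end of the path. The card's barriers: median 44.0 kcal/mol; eight in ten from 35.6 kcal/mol to 48.6 kcal/mol. As an estimate for a member left out, the median of the others has a mean absolute error of 3.0 kcal/mol; for 58% of the members it lies within two kcal/mol. Estimated from the other members alone, this reaction's barrier is 44.0 kcal/mol. This reaction's barrier from the calculation itself is 48.9 kcal/mol. Of the card's barriers eight in ten fill a range, and this one lies over its upper end. The estimate came out 4.9 kcal/mol too low, a miss larger than the card's mean error of 3.0 kcal/mol. At the saddle point, for C3-C6 the card's middle eight tenths run from 1.69 Å to 1.80 Å, the card's estimate is 1.72 Å, the calculated length 1.82 Å; for C8-O4 the card's middle eight tenths run from 2.17 Å to 2.26 Å, the card's estimate is 2.21 Å, the calculated length 2.11 Å.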